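What is the barrier of the step `CCCC(=O)NC[C@H]1O[C@H](OC)[C@H]([OH:5])[C@H]2OC(C)(C)O[C@H]21.Cn1cc[n+:4]([C:6](C)=O)c1.C[C:8](=O)[O-:3]>>CCCC(=O)NC[C@H]1O[C@H](OC)[C@H]([O:5][C:6](C)=O)[C@H]2OC(C)(C)O[C@H]21.C[C:8](=O)[OH:3].Cn1cc[n:4]c1`, and how long are O5-C6 and H5-O3 at its transition state?

On seeing the structures, the forecaster thought that O5 should attack the acetyl carbon C6 and that the acetate should pull H5 away. It reasoned that the acetate would be a very strong base in the gas phase. The forecaster expected the ion pair to be tightly bound. It judged the acetyl methylimidazolium an excellent acyl donor with a very good leaving group, and it reasoned that charge neutralisation should favour reaction. The barrier should therefore be mainly the cost of reorganising the ion pair and of bending the acetyl group out of plane. The forecaster reasoned that an unassisted alcohol would be a poor nucleophile. It concluded that the proton should have moved largely to the acetate at the transition state, with H5-O3 nearly formed and an alkoxide-like O5 attacking C6. To the forecaster, a highly activated acyl donor should mean a transition state early in carbon-oxygen bond formation, with O5-C6 long but clearly bonding.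

As drawn, the step is an acyl transfer from an acyl imidazolium ion to an alcohol, with a carboxylate taking the proton.

The substrate is a six-membered ring with one ring oxygen; it bears a methoxy group, an amide side chain and a fused five-membered ring holding two oxygens. Its free hydroxyl group holds O5 and H5. In the acetyl methylimidazolium, C6 of the acetyl group is bonded to the ring nitrogen N4, and the ring bears the positive charge. The acetate bears its negative charge on O3, which is bonded to C8. As drawn, O5-C6 and H5-O3 form, while C6-N4 and O5-H5 break. In the products, O5 carries the acetyl group, O3 carries the former H5 in acetic acid, and N4 belongs to neutral methylimidazole.

Both geometries and energies were taken from OrbMol v2 (a neural network potential). The potential was fitted to ωB97M-V with def2-TZVPD. A small network taught on like steps at the potential's target DFT level adjusted the electronic energies and left the geometries unchanged. Barriers are counted from the starting minimum, in gas-phase electronic energy; at the start of the path the molecules form a single complex.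

For the height of the step, the computation yields an activation barrier of 11.4 kcal/mol. The blind forecast of 11.0 kcal/mol for the barrier ended up 0.4 kcal/mol too low. The whole step comes with an energy change of -10.1 kcal/mol, between the path's two minima, where the products remain together as one complex. The barrier starts from a single conformer and arrangement of the partners, and a lower one may exist.

The bonds that break come next. Of these, the computation yields C6-N4 at 1.44 Å at the start of the path and a C6-N4 distance of 1.49 Å in the transition structure. Beside them stand an O5-H5 distance of 1.00 Å at the reactant end and an O5-H5 distance of 1.32 Å at the transition state. The bond orders are Wiberg values, from GFN2-xTB. The saddle point shows a C6-N4 bond order of 0.86 at the saddle and an O5-H5 bond order of 0.27. In the acetate part, the same structure has a C8-O3 bond order of 1.28. For the bonds that form, it has an O5-C6 bond order of 0.26 and an H5-O3 bond order of 0.56.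

The bond from O5 to the acetyl carbon shows O5-C6 of length 1.38 Å at the path's product end and an O5-C6 distance of 2.08 Å in the transition structure. The forecast of 1.85 Å for O5-C6 proved 0.23 Å too short. The bond from the proton to the acetate oxygen shows H5-O3 measuring 0.98 Å at the end of the path and an H5-O3 distance of 1.12 Å at the transition state. The forecast of 1.12 Å for H5-O3 proved right to the printed digit. Zero-point energy is left out of the electronic energies, while a hydrogen moves in this step. The path ends with the imidazole off the carbon, and a shallow adduct in between cannot be ruled out at the reference level.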